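Let us start with what the forecaster could see: the two structures, the bonds that change, the level, the medium and what was asked. What it could not see is any number from the calculation. We keep the board in two columns, with the forecast on the left and the calculation on the right, and we write the reaction across the top: `C[N:1]=[N+:8]=[N-:4].CCOC[C:2]#[CH:3]>>CCOC[c:2]1[n:4][n:8][n:1](C)[cH:3]1`.

As drawn, from left to right, this step is a 1,3-dipolar cycloaddition of an azide to an alkyne.

Partner A is `C[N:1]=[N+:8]=[N-:4]`, which bears N1, N4 and N8, and partner B is `[CH:3]#[C:2]COCC`, which bears C2 and C3. Reading the drawing, N1 carries the methyl group, N4 is the terminal nitrogen and N8 stands between them. C3 is the terminal alkyne carbon with its hydrogen, and C2 carries the ethoxymethyl group. Two bonds form, N1-C3 and N4-C2, and they close a five-membered ring.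

Now the left column. The forecaster judged that neither partner was strongly activated. It reasoned that the ethoxymethyl group would leave the frontier orbitals of the alkyne apart from those of the azide. The forecaster concluded that the climb from the complex would be a hard one. It argued that the tightening on the way to the transition state would add to that climb.

On the look of the transition state, the forecaster expected a quite exothermic step, and it reasoned that this would push the transition state earlier. The forecaster pictured both forming bonds as still well above their final ring lengths, and it concluded that the transition state would be early.

The forecaster expected the two bonds to differ mildly. N1-C3 should be slightly the shorter because C3 should carry the larger coefficient on the alkyne. N4-C2 should trail slightly because it would form at the carbon that bears the ethoxymethyl group.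

We move to the right column, leave the energies aside for the moment and ask about geometry. In the optimised saddle point we find N1-C3 measuring 2.17 Å at the transition state. The forecast of 2.18 Å for N1-C3 came out 0.01 Å too long, which counts as a hit. The other new bond has N4-C2 measuring 2.21 Å. The forecast of 2.27 Å for N4-C2 came out 0.06 Å too long, which counts as a hit. For scale, we write down N1-C3 measuring 1.36 Å at the product end of the path, and beside it N4-C2 measuring 1.36 Å.

Distances are one ruler, and we want a second one. Before bond orders go on the board: bond orders are Wiberg bond orders in the IAO basis and charges are IAO charges, at B3LYP-D3(BJ)/def2-SVP. The two new bonds show a bond order of 0.28 for N1-C3 at the transition state and a bond order of 0.28 for N4-C2. Of the bonds already there, we have a bond order of 1.47 for N1-N8, a bond order of 2.12 for N8-N4 and a bond order of 2.54 for C3-C2. How far along is each new bond? N1-C3 stands at 22% of its change in bond order, and N4-C2 stands at 21% of its change in bond order. The two forming bonds have made 22% of their change in bond order on average. The blind forecast that the transition state would be early holds: this is an early transition state.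

And how evenly do the two bonds go? At the transition state, N1-C3 and N4-C2 are about equally far along, with a synchronicity of 0.97 at the transition state. Along the reaction coordinate, along the path N1-C3 and N4-C2 change together, and the path runs in one stage.

Does charge pass between the partners? We find a net charge of 0.01 e on partner A at the transition state and a net charge of -0.01 e on partner B at the transition state. Atom by atom, N1 goes from a charge of -0.28 e on N1 at the reactant end of the path to a charge of -0.19 e on N1 at the transition state. At N4 we write a charge of -0.21 e on N4 at the reactant end of the path and a charge of -0.17 e on N4 at the transition state. At C3 we write a charge of -0.23 e on C3 at the reactant end of the path and a charge of -0.20 e on C3 at the transition state.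

Now we can talk about energies. Unless something else is named, barriers are counted from the complex of the two partners and given in free energy (low modes after Grimme, 1 atm), in the gas phase, at ωB97M-V/def2-TZVP//B3LYP-D3(BJ)/def2-SVP. The orbitals come up for the board next. For partner A we write the HOMO of partner A at -7.0 eV at B3LYP-D3(BJ)/def2-SVP and the LUMO of partner A at -0.8 eV at B3LYP-D3(BJ)/def2-SVP. For partner B we write the HOMO of partner B at -7.3 eV at B3LYP-D3(BJ)/def2-SVP and the LUMO of partner B at 0.6 eV at B3LYP-D3(BJ)/def2-SVP. Pairing them across the two molecules, the gap from the HOMO of partner A to the LUMO of partner B at B3LYP-D3(BJ)/def2-SVP, 7.6 eV, is larger than the gap from the HOMO of partner B to the LUMO of partner A at B3LYP-D3(BJ)/def2-SVP, 6.5 eV.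

How is the climb built up from the separated molecules? The 17.7 kcal/mol of electronic energy to distort partner A, the 7.9 kcal/mol of electronic energy to distort partner B and the electronic interaction energy of -11.9 kcal/mol between them add up to the barrier of 13.7 kcal/mol in electronic energy above the separated molecules at B3LYP-D3(BJ)/def2-SVP in the gas phase. Side by side, the electronic distortion energy of partner B at B3LYP-D3(BJ)/def2-SVP in the gas phase, 7.9 kcal/mol, is smaller than that of partner A, 17.7 kcal/mol.

Over the whole step we have a reaction energy that comes to -66.6 kcal/mol in free energy (low modes after Grimme, 1 atm) between the minima at the two ends of the path at ωB97M-V/def2-TZVP//B3LYP-D3(BJ)/def2-SVP in the gas phase.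

That leaves the climb from the complex, the one number the left column has been waiting for. The calculation gives a 23.2 kcal/mol barrier in free energy (low modes after Grimme, 1 atm) above the complex of the two partners at ωB97M-V/def2-TZVP//B3LYP-D3(BJ)/def2-SVP in the gas phase. The blind forecast of 27.0 kcal/mol for the barrier in free energy (low modes after Grimme, 1 atm) above the complex of the two partners at ωB97M-V/def2-TZVP//B3LYP-D3(BJ)/def2-SVP in the gas phase came out 3.8 kcal/mol too high.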